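How high is the barrier of `Br[C:6]#[N+:9][O-:3].C[C:4](C)=[CH:5]C=O>>C[C:4]1(C)[O:3][N:9]=[C:6](Br)[C@H:5]1C=O`, and how far does that barrier differ from one surrounding to the next?

Start with the ring of five reacting atoms at the saddle point: C6, N9, O3, C4 and C5. Three of them come from the partner on the left, where bromine sits on C6, C6 is triply bonded to N9, and N9 carries O3. As drawn, N9 bears a formal positive charge and O3 a formal negative one. That makes a short chain with two ends, C6 and O3. The other two atoms come from the partner on the right, where C4 carries two methyl groups, C5 carries one hydrogen and an aldehyde group, and C4 and C5 share a double bond.

Now walk round the ring. C6 meets C5, and C6-C5 forms. O3 meets C4, and O3-C4 forms. The two ends of the chain land on the two ends of the double bond, so a ring closes. Two bonds form in the same step. C6-N9 drops to a double bond, and C5-C4 drops to a single bond.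

The drawn product has a five-membered ring: O3 is bonded to N9, N9 is double-bonded to C6, C6 is bonded to C5, C5 to C4, and C4 back to O3. Bromine stays on C6, the two methyl groups stay on C4, and the aldehyde group and the hydrogen stay on C5, which is a stereocentre as drawn. The product carries a formal charge on none of its atoms. In the transition state in the calculation, the aldehyde's carbonyl group is s-cis to the reacting C5-C4 double bond.

The structures tell us which bonds change; the height of the barrier is a question for the calculation.

Energies are electronic, at B3LYP-D3(BJ)/def2-SVP; the barrier is counted from the complex of the two partners; each number in a solvent rests on single points at the gas-phase geometries and is set against the gas phase; 0.5 kcal/mol or less counts as about the same. The calculation finds a barrier of 12.7 kcal/mol in the gas phase for this step. The conductor-like model raises the barrier by 0.5 kcal/mol in acetonitrile and raises it by 0.3 kcal/mol in toluene: both count as about the same as in the gas phase. SMD lowers the barrier by 0.3 kcal/mol in acetonitrile and lowers it by 0.1 kcal/mol in toluene: both count as about the same as in the gas phase. The two continuum models part most for acetonitrile: SMD gives a barrier 0.8 kcal/mol lower than the conductor-like model. The charges are IAO charges. The labelled atoms are C6 and N9 and O3 of the chain and C4 and C5 of the double bond, and at them C6-C5 and O3-C4 form, C6-N9 drops to a double bond and C5-C4 drops to a single bond. At the transition state the labelled atoms bear 0.22 e less charge, signs aside, than at the reactant end of the path. In every 100 steps computed alike whose labelled atoms bear over 0.10 e less charge, signs aside, at the transition state, acetonitrile in the conductor-like model lowers the barrier in 31, raises it in 33 and leaves it about the same in 36: this step belongs to the 36 with about the same barrier; in SMD acetonitrile leaves this step's barrier about the same.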